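`C[B:9](C)[CH2:1]/[CH:5]=[CH:4]/c1cccc(C#N)c1`

You start with the groups at the reacting atoms: B9 carries two methyl groups, and C4 carries a benzene ring with a cyano group meta to its point of attachment. Here is the step: `C[B:9](C)[CH2:1]/[CH:5]=[CH:4]/c1cccc(C#N)c1>>C[B:9](C)[C@H:4](c1cccc(C#N)c1)[CH:5]=[CH2:1]`. As drawn, from left to right, this step is a 1,3-borotropic shift of an allylboron compound. What is the molecule on the left? It is an allylboron compound in which boron has three carbon neighbours: the two methyl carbons and C1, a methylene carbon. C1 is joined to C5, and C5 is double-bonded to C4, with the double bond drawn trans. C4 bears one hydrogen besides the ring. And the molecule on the right? It is also an allylboron compound, but here B9 is bonded to C4, a stereocentre with a defined configuration in the drawing. Its four partners are boron, the ring, one hydrogen and C5. C5 and C1 make up a vinyl group, with C1 as its terminal methylene. Which bonds change? B9-C4 is the new bond, and B9-C1 breaks: boron passes from C1 to C4. C1-C5 rises to a double bond, and C5-C4 drops to a single bond. On the left the double bond is attached directly to the ring; on the right C4 separates the double bond from the ring. The geometries come from B3LYP-D3(BJ)/def2-SVP and stay the same at both levels; electronic energies in the gas phase are used throughout; reaction energies are differences between the reactant and the product, each at its lowest located minimum. For this step the calculation gives a reaction energy of 8.6 kcal/mol at B3LYP/def2-SVP and of 5.7 kcal/mol at B3LYP-D3(BJ)/def2-SVP: a shift of -2.9 kcal/mol. Among the 211 steps counted for this class, the shift has its median at -1.9 kcal/mol; -2.9 kcal/mol to -0.8 kcal/mol holds eight of ten; among those counted, this step lies at the lower end of that span. With a further step of this class in hand, the estimate of the reaction energy at B3LYP-D3(BJ)/def2-SVP is the value at B3LYP/def2-SVP less 1.9 kcal/mol, give or take 1.1 kcal/mol (how far the span above reaches from its median); it is the shift's spread that the margin measures: how near either level comes to the true value is another matter. For this step the rule yields 8.6 kcal/mol less 1.9 kcal/mol, that is 6.7 kcal/mol, against 5.7 kcal/mol at B3LYP-D3(BJ)/def2-SVP, a gap of 1.0 kcal/mol, inside the margin.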